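`[CH:7]#[N+:1][S-:2].COC(=O)[C:8](C1CC1)=[O:3]`

The single change between the two reactions sits on C7: the hydrogen of `C#[N+][S-]` is replaced by an ethyl group in `CCC#[N+][S-]`. Everything else is held constant, and the second molecule in both members is `COC(=O)[C:8](=[O:3])C1CC1`, which carries a cyclopropyl ring and a methyl ester on C8. The hydrogen member runs as `[CH:7]#[N+:1][S-:2].COC(=O)[C:8](C1CC1)=[O:3]>>COC(=O)[C@:8]1(C2CC2)[S:2][N:1]=[CH:7][O:3]1`. C7-O3 and S2-C8 form, N1-C7 drops from a triple to a double bond, and O3-C8 drops to a single bond. The product `COC(=O)[C@@:8]1(C2CC2)[O:3][CH:7]=[N:1][S:2]1` holds a new five-membered ring, and its counterpart in the ethyl member is `CC[C:7]1=[N:1][S:2][C@@:8](C(=O)OC)(C2CC2)[O:3]1`. The varied group stands on C7, an atom that itself gains a bond, while S2, the other atom of that molecule to gain a bond, lies two bonds from C7.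

What does replacing the hydrogen by an ethyl group on an atom of a forming bond do to the barrier? What follows is electronic energy at ωB97M-V/def2-TZVP on geometries from B3LYP-D3(BJ)/def2-SVP in the gas phase, with each barrier counted from the separated molecules, wherever nothing else is named. On the barrier itself, going from the hydrogen member to the ethyl member lowers the barrier in electronic energy above the separated molecules at ωB97M-V/def2-TZVP//B3LYP-D3(BJ)/def2-SVP in the gas phase by 4.2 kcal/mol, from 4.5 kcal/mol to 0.3 kcal/mol.

The transition states come next. By bond order is meant the Wiberg bond order in the IAO basis, by charge the IAO charge, at B3LYP-D3(BJ)/def2-SVP. The transition state is early in both members. The varied group sits on C7. The bond to ask about next is C7-O3: how far has it come in each member? The two members are about the same in the share of its change in bond order that C7-O3 has made, the charge on S2 and the charge on C8, all at the transition state. What of S2-C8, whose sulfur end lies two bonds from C7? The share of its change in bond order that S2-C8 has made at the transition state of the ethyl member, 36%, is larger than that at the transition state of the hydrogen member, 29%. For the hydrogen member taken alone, C7-O3 and S2-C8 are about equally far along at the transition state of the hydrogen member.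

Charge on the two ends of C7-O3 is the remaining contrast at the transition state. The charge on C7 at the transition state of the ethyl member, 0.27 e, is more positive than that at the transition state of the hydrogen member, 0.09 e, and the charge on O3 at the transition state of the ethyl member, -0.43 e, is more negative than that at the transition state of the hydrogen member, -0.40 e.

Where does the step end? The reaction energy in electronic energy between the separate, relaxed molecules of the two sides at ωB97M-V/def2-TZVP//B3LYP-D3(BJ)/def2-SVP in the gas phase for the hydrogen member, -39.7 kcal/mol, and that for the ethyl member, -39.0 kcal/mol, are about the same. A second reading of the two barriers remains: the barrier in electronic energy above the separated molecules at B3LYP-D3(BJ)/def2-SVP in the gas phase for the hydrogen member, 0.3 kcal/mol, is higher than that for the ethyl member, -4.0 kcal/mol.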